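The forecaster could see the structures and which bonds change, and it could see no number from the calculation. The reaction as drawn is `CC(=O)N1[CH2:3][CH:7]=[C:4](Cl)[CH2:9]1>>CC(=O)n1[cH:3][cH:7][c:4](Cl)[cH:9]1.[H][H]`. As drawn, from left to right, this step is a loss of dihydrogen from a five-membered ring (a 1,4-elimination across the ring). The ring nitrogen carries the acetyl group and is bonded to C3 and C9. Each of these two carbons gives up one hydrogen, H3 from C3 and H9 from C9. C7 and C4 lie between them on the far side of the ring, joined by the double bond, and the chlorine sits on C4. As drawn, H3-C3 and C9-H9 break and H3-H9 forms. In the same step C3-C7 and C4-C9 rise to double bonds, and C7-C4 drops to a single bond.

The forecaster reasoned that two strong carbon-hydrogen bonds would have to break more or less at once. It thought the new bond between the hydrogens would be only partly formed at the saddle point. The forecaster argued that the stabilization of the new ring would arrive mostly after that point. It reasoned that the acetyl group would draw the nitrogen lone pair into the amide and lessen that gain, which should push the barrier up a little. The forecaster judged the chlorine on C4 to be a weak perturbation. It expected C9-H9 to be a bit more stretched than H3-C3, because the chlorine should slightly polarize the C4-C9 side. It expected the transition state to remain nearly symmetric. The forecaster inferred a figure for the barrier from these points and put a figure on each stretched carbon-hydrogen bond as well. The forecaster reasoned that bond breaking and bond making would balance each other and that the ring would be only partly flattened at the saddle point. The forecaster concluded that the transition state would be central.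

Now to the calculation. Unless the sentence names something else, read every energy as electronic energy at ωB97M-V/def2-TZVP on geometries from B3LYP-D3(BJ)/def2-SVP in the gas phase and every barrier as measured from the minimum at the reactant end of the path. The overall balance of the step is a reaction energy that comes to 17.3 kcal/mol between the minima at the two ends of the path, in electronic energy at ωB97M-V/def2-TZVP//B3LYP-D3(BJ)/def2-SVP in the gas phase. The climb itself is a barrier that comes to 61.8 kcal/mol above the minimum at the reactant end of the path, in electronic energy at ωB97M-V/def2-TZVP//B3LYP-D3(BJ)/def2-SVP in the gas phase. The blind forecast of 52.0 kcal/mol for the barrier in electronic energy above the minimum at the reactant end of the path at ωB97M-V/def2-TZVP//B3LYP-D3(BJ)/def2-SVP in the gas phase proved 9.8 kcal/mol too low.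

Next come the carbon-hydrogen bonds that have to go. The optimised reactant has an H3-C3 distance of 1.11 Å at the reactant end of the path and a C9-H9 distance of 1.11 Å. The computed saddle has an H3-C3 distance of 1.51 Å at the transition state. The forecast of 1.50 Å for H3-C3 proved 0.01 Å too short, which counts as a hit. On the other side of the ring the same structure has a C9-H9 distance of 1.51 Å. The forecast of 1.55 Å for C9-H9 proved 0.04 Å too long, which counts as a hit. Between the two departing hydrogens the calculation has an H3-H9 distance of 1.08 Å, set against an H3-H9 distance of 0.76 Å at the product end of the path.

Charges are IAO charges and bond orders are Wiberg bond orders in the IAO basis, at B3LYP-D3(BJ)/def2-SVP. The hydrogen from C3 shows a charge of 0.14 e on H3 at the reactant end of the path and a charge of 0.00 e on H3 at the transition state. Its partner from C9 has a charge of 0.13 e on H9 at the reactant end of the path and a charge of 0.00 e on H9 at the transition state. Inside the ring the computed saddle structure has C3-C7 with a bond order of 1.24, C4-C9 with a bond order of 1.21 and C7-C4 with a bond order of 1.59.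

Along the path the bonds change in one stage. How far have the three bonds to the hydrogens come? H3-C3 has made 49% of its change in bond order at the transition state, C9-H9 has made 49% of its change in bond order, and H3-H9 has made 41% of its change in bond order. On average the three forming and breaking bonds stand at 47% of their change in bond order. The blind forecast that the transition state would be central holds: the transition state is central.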